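`c1ccc2c(c1)c(c(C)n2[C@H:3](C)[CH:4]1[CH2:2][CH2:5][N:1]([CH2:7][CH2:6]1)C(OC(C)C)=O)C(=O)NCc1c(OC)cc([nH]c1=O)C`

We start with what sits on the ring: N1 carries a carbamate, its carbonyl carbon tied through an oxygen to an isopropyl group, and C4 carries C3, a methine carbon that holds a methyl group and the nitrogen of an indole. Beyond that nitrogen, the indole has a methyl group on the neighbouring carbon and a carboxamide at the next position, and the amide nitrogen leads through a methylene group to a pyridone bearing a methoxy group and a methyl group. Here is the whole molecule on the board: `c1ccc2c(c1)c(c(C)n2[C@H:3](C)[CH:4]1[CH2:2][CH2:5][N:1]([CH2:7][CH2:6]1)C(OC(C)C)=O)C(=O)NCc1c(OC)cc([nH]c1=O)C`

We mark the moving part, the saturated ring C2-C5-N1-C7-C6-C4, with C3 as a stereocentre just outside it. What happens here is a piperidine ring passing out of its chair. The drawing gives us the connections and leaves the motion open, and we write our questions beside it. Which chair do we begin in, and where does the ring go from there? How deep is the fold at each point along the way? What happens to the geometry around N1, with the carbamate attached? What does the climb cost? Both geometries and energies were computed with a neural network potential named OrbMol v2.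

We take the start and the destination together. The chair is the one in which C3 on C4 is equatorial. A chair stands at the start and a twist-boat at the end. Now we follow the depth of the fold: in the chair the ring's puckering amplitude is 0.56 Å, at the transition state 0.62 Å, in the twist-boat 0.80 Å. Next we turn to the carbamate end of the ring. At the saddle point the total of the bond angles around N1 comes to 360°; it is about 360° in the chair and about 350° in the twist-boat. Every bond stays in place throughout, and what moves is the fold of the ring. Numbers mean gas-phase electronic energy, measured from the first minimum, save where noted. The ring makes a climb of 7.3 kcal/mol in electronic energy to the saddle point. One initial conformer lies behind the barrier. Onto the board, beside that climb, we write 7.7 kcal/mol as the free energy of activation at 298 K (low modes after Grimme). The potential imitates ωB97M-V/def2-TZVPD. The step ends 2.5 kcal/mol above its start in electronic energy. The free energy of the step at 298 K comes to 3.6 kcal/mol. The twist-boat holds the ring behind a barrier of 4.8 kcal/mol in electronic energy for the way back. This is the first leg of a ring inversion; the way on to the other chair was not computed.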